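Start with the ring of atoms in which the bonds change, the one that exists at the saddle point of this step: `CN(C)[C:4](=[CH2:3])[O:6][CH2:9]/[CH:7]=[CH:1]/[N+](=O)[O-]>>CN(C)[C:4]([CH2:3][C@@H:1]([N+](=O)[O-])[CH:7]=[CH2:9])=[O:6]`. Going round it at the saddle point: C3, C4, O6, C9, C7, C1, six atoms in a boat, with C1 closing back onto C3. Reactant and product as drawn are both open chains, so keep that ring for the saddle point alone.

Now the reactant, atom by atom. C3 is a methylene end, double-bonded to C4. C4 carries the dimethylamino group and O6. O6 is singly bonded to C9, a methylene carbon, and C9 is joined to C7. C7 is double-bonded to C1, and C1 carries the nitro group. So the chain has a double bond at each end, and O6-C9 is its middle bond.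

What has to happen, reading from the two drawings? C3-C1 forms, a new carbon-carbon bond between the two chain ends. O6-C9 breaks, so the three-carbon unit C9, C7, C1 is cut from O6 and hangs on C3 instead. C4-O6 rises to a double bond and C3-C4 drops to a single bond, which turns C4 into the carbonyl carbon of an amide. At the other end, C9-C7 rises to a double bond and C7-C1 drops to a single bond, so C9 is a methylene end in the product. All six changes belong to the same step.

Check against the product. C3 is now a methylene between C4 and C1. C1 bears a hydrogen, the nitro group, C3 and C7: four different groups, so it is a stereocentre, drawn with one configuration. The nitro group stays on C1 and the dimethylamino nitrogen stays on C4.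

How high is this saddle point?

Each number in a solvent rests on single points at the gas-phase geometries, in electronic energy at B3LYP-D3(BJ)/def2-SVP, and is set against the gas phase; the barrier is counted from the minimum at the reactant end of the path; up to 0.5 kcal/mol counts as about the same. For this step the calculation finds a barrier of 18.0 kcal/mol in the gas phase. Acetonitrile raises the barrier by 0.4 kcal/mol in the conductor-like model and raises it by 0.6 kcal/mol in SMD: the first counts as about the same as in the gas phase. Toluene raises the barrier by 0.2 kcal/mol in the conductor-like model and raises it by 0.3 kcal/mol in SMD: both count as about the same as in the gas phase. Acetonitrile and toluene leave the barrier about where the other does, 0.2 kcal/mol apart, both in the conductor-like model. Charges are IAO charges. The labelled atoms are C3, C4, O6, C9, C7 and C1, the chain as drawn from the methylene end C3 to the nitro-bearing C1, and at them C3-C1 forms, O6-C9 breaks, C4-O6 rises to a double bond, C9-C7 rises to a double bond, C3-C4 drops to a single bond and C7-C1 drops to a single bond. Signs aside, the labelled atoms bear 0.22 e more charge at the transition state than at the reactant end of the path. In every 100 steps computed alike whose labelled atoms bear over 0.10 e more charge, signs aside, at the transition state, acetonitrile in the conductor-like model lowers the barrier in 64, raises it in 16 and leaves it about the same in 20: this step belongs to the 20 with about the same barrier; in SMD acetonitrile raises this step's barrier.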